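`CCC(=O)[C:2](=[CH2:3])[CH2:5][O:1][C:6](C(F)(F)F)=[NH:7]`

What sits on the reacting atoms? C2 bears the propanoyl group and joins two methylene ends, C3 by a double bond and C5 by a single bond. C5 carries O1, and O1 leads to C6, which holds the trifluoromethyl group and the imine nitrogen N7. The step as drawn is `CCC(=O)[C:2](=[CH2:3])[CH2:5][O:1][C:6](C(F)(F)F)=[NH:7]>>CCC(=O)[C:2]([CH2:3][NH:7][C:6](C(F)(F)F)=[O:1])=[CH2:5]`.

As drawn, from left to right, this step is a [3,3]-sigmatropic rearrangement of an allylic imidate to an amide (the Overman type).

Which bonds have to change? N7-C3 forms and O1-C5 breaks. C2-C3 drops to a single bond and C5-C2 rises to a double bond. N7-C6 drops to a single bond and C6-O1 rises to a double bond. At the saddle point the reacting atoms form a ring of six atoms, in the chair shape.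

What would one expect from the drawing alone? The forecaster reasoned that the trifluoromethyl group would make N7 a weaker nucleophile and push the barrier up. It expected the ketone to slow the closure at C3 slightly. The forecaster argued that trading a carbon-nitrogen double bond and a carbon-oxygen single bond for a carbon-oxygen double bond and a carbon-nitrogen single bond should carry the step clearly downhill.

How high is the climb, then, and in which kind of energy? The level is ωB97M-V/def2-TZVP//B3LYP-D3(BJ)/def2-SVP in the gas phase, the energies are given in electronic energy and a barrier is counted from the reactant at its lowest located minimum, unless something else is named. The calculation finds a barrier of 35.8 kcal/mol at ωB97M-V/def2-TZVP//B3LYP-D3(BJ)/def2-SVP in the gas phase, in electronic energy, above the reactant at its lowest located minimum. On the height of that climb, the blind forecast of 28.0 kcal/mol for the barrier in electronic energy above the reactant at its lowest located minimum at ωB97M-V/def2-TZVP//B3LYP-D3(BJ)/def2-SVP in the gas phase lies 7.8 kcal/mol under the calculated value.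

What happens to this figure once vibrations count? Zero-point energy is the vibrational energy a molecule keeps even at absolute zero. Counting it leaves a barrier of 34.8 kcal/mol at ωB97M-V/def2-TZVP//B3LYP-D3(BJ)/def2-SVP in the gas phase, in electronic energy with zero-point energy, above the reactant at its lowest located minimum. Enthalpy comes next, with a barrier of 34.3 kcal/mol at ωB97M-V/def2-TZVP//B3LYP-D3(BJ)/def2-SVP in the gas phase, in enthalpy, above the reactant at its lowest located minimum. Free energy brings a barrier of 36.2 kcal/mol at ωB97M-V/def2-TZVP//B3LYP-D3(BJ)/def2-SVP in the gas phase, in free energy (harmonic, 1 atm), above the reactant at its lowest located minimum. Does the handling of the low modes matter? Treating them another way gives a barrier of 35.7 kcal/mol at ωB97M-V/def2-TZVP//B3LYP-D3(BJ)/def2-SVP in the gas phase, in free energy (low modes after Grimme, 1 atm), above the reactant at its lowest located minimum. And the standard state? Its change gives a barrier of 36.2 kcal/mol at ωB97M-V/def2-TZVP//B3LYP-D3(BJ)/def2-SVP in the gas phase, in free energy (harmonic, 1 M), above the reactant at its lowest located minimum and a barrier of 35.7 kcal/mol at ωB97M-V/def2-TZVP//B3LYP-D3(BJ)/def2-SVP in the gas phase, in free energy (low modes after Grimme, 1 M), above the reactant at its lowest located minimum.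

A sceptic must also ask how much depends on the method, with the structures kept fixed. One set of structures, the saddle point and the minima on both sides as optimised at B3LYP-D3(BJ)/def2-SVP, gives a barrier in electronic energy above the reactant at its lowest located minimum in the gas phase of 31.7 kcal/mol at B3LYP-D3(BJ)/def2-SVP, 31.0 kcal/mol at B3LYP-D3(BJ)/def2-TZVP, 37.3 kcal/mol at ωB97X-D/def2-SVP, 36.4 kcal/mol at ωB97X-D/def2-TZVP and 35.8 kcal/mol at ωB97M-V/def2-TZVP. The first comparison concerns the basis set alone: going from B3LYP-D3(BJ)/def2-SVP to B3LYP-D3(BJ)/def2-TZVP//B3LYP-D3(BJ)/def2-SVP, in electronic energy in the gas phase, moves the barrier, counted from the reactant at its lowest located minimum, by 0.7 kcal/mol: the two values count as about the same. A different functional is the next question: going from B3LYP-D3(BJ)/def2-SVP to ωB97X-D/def2-SVP//B3LYP-D3(BJ)/def2-SVP, in electronic energy in the gas phase, raises the barrier, counted from the reactant at its lowest located minimum, by 5.6 kcal/mol, and going from B3LYP-D3(BJ)/def2-SVP to ωB97X-D/def2-TZVP//B3LYP-D3(BJ)/def2-SVP, in electronic energy in the gas phase, raises the barrier, counted from the reactant at its lowest located minimum, by 4.7 kcal/mol.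

Where does the step lead? The path shows a reaction energy of -18.3 kcal/mol at ωB97M-V/def2-TZVP//B3LYP-D3(BJ)/def2-SVP in the gas phase, in electronic energy, between the minima at the two ends of the path. The step has a reaction energy of -18.9 kcal/mol at ωB97M-V/def2-TZVP//B3LYP-D3(BJ)/def2-SVP in the gas phase, in electronic energy, between the reactant and the product, each at its lowest located minimum. The geometries' own method gives a reaction energy of -20.0 kcal/mol at B3LYP-D3(BJ)/def2-SVP in the gas phase, in electronic energy, between the minima at the two ends of the path. The blind forecast of -17.0 kcal/mol for the reaction energy in electronic energy between the reactant and the product, each at its lowest located minimum at ωB97M-V/def2-TZVP//B3LYP-D3(BJ)/def2-SVP in the gas phase lies 1.9 kcal/mol over the calculated value and counts as a hit.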